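The same two starting molecules can join in two ways, and the difference lies in which end meets which. One molecule is `C[C:9]#[N+:6][CH2-:1]`. It offers two carbon ends, C1 and C9, with N6 between them, and C9 carries a methyl group. The other is `C[C:4](CC#N)=[CH2:5]`. It offers a double bond between C4 and C5, where C4 carries a methyl group and a cyanomethyl group and C5 is a plain methylene end.

On the substituted carbon at substituted carbon path, C9 bonds to C4 and C1 bonds to C5: `C[C:9]#[N+:6][CH2-:1].C[C:4](CC#N)=[CH2:5]>>C[C:9]1=[N:6][CH2:1][CH2:5][C@@:4]1(C)CC#N`. On the substituted carbon at unsubstituted carbon path the pairing swaps, with C9 bonding to C5 and C1 bonding to C4: `C[C:9]#[N+:6][CH2-:1].C[C:4](CC#N)=[CH2:5]>>C[C:9]1=[N:6][CH2:1][C@@:4](C)(CC#N)[CH2:5]1`. Two new bonds form on each path, and each product is a five-membered ring, `C[C:9]1=[N:6][CH2:1][CH2:5][C@@:4]1(C)CC#N` on one path and `C[C:9]1=[N:6][CH2:1][C@@:4](C)(CC#N)[CH2:5]1` on the other. On both paths C4-C5 drops to a single bond and N6-C9 drops from a triple to a double bond.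

A chemist planning this ring has three things to ask. How far have the two new bonds come at each transition state, and does one run ahead of the other? How high is each barrier? Where do the two transition states differ in charge?

For the bonds and atoms, the bond orders are of Wiberg's kind, in the IAO basis and the charges are IAO charges, at B3LYP-D3(BJ)/def2-SVP. Start with the path that joins the two substituted carbons. Its new bonds stand at 2.43 Å for C9-C4 and 2.46 Å for C1-C5 at the transition state of the substituted carbon at substituted carbon path. As for progress, at the transition state of the substituted carbon at substituted carbon path, C1-C5 and C9-C4 are about equally far along.

Now the other path, where the new bonds stand at 2.37 Å for C9-C5 and 2.58 Å for C1-C4 at the transition state of the substituted carbon at unsubstituted carbon path. Set against each other, C1-C4 at the transition state of the substituted carbon at unsubstituted carbon path, 2.58 Å, is longer than C9-C5, 2.37 Å. As for progress here, at the transition state of the substituted carbon at unsubstituted carbon path, C9-C5 and C1-C4 are about equally far along. And where does the saddle point sit on the way to the ring? In the calculation, the transition state is early in both paths.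

Next come the energies, and for these the level is ωB97M-V/def2-TZVP//B3LYP-D3(BJ)/def2-SVP in the gas phase, the energies are given in electronic energy and a barrier is counted from the separated molecules, unless something else is named. Setting the two paths side by side, the barrier in electronic energy above the separated molecules at ωB97M-V/def2-TZVP//B3LYP-D3(BJ)/def2-SVP in the gas phase on the substituted carbon at substituted carbon path, 5.5 kcal/mol, and that on the substituted carbon at unsubstituted carbon path, 6.4 kcal/mol, are about the same. Put as a gap, the barrier in electronic energy above the separated molecules at ωB97M-V/def2-TZVP//B3LYP-D3(BJ)/def2-SVP in the gas phase of the substituted carbon at unsubstituted carbon path and that of the substituted carbon at substituted carbon path lie 0.9 kcal/mol apart, which counts as about the same. On these barriers, the substituted carbon at substituted carbon path and the substituted carbon at unsubstituted carbon path lie too close to name a winner. For the two ring products, the reaction energy in electronic energy between the separate, relaxed molecules of the two sides at ωB97M-V/def2-TZVP//B3LYP-D3(BJ)/def2-SVP in the gas phase on the substituted carbon at unsubstituted carbon path, -78.8 kcal/mol, is lower than that on the substituted carbon at substituted carbon path, -77.3 kcal/mol.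

Now the charges at the two transition states. At the carbon that carries the methyl group in the starting molecule, the charge on C9 at the transition state of the substituted carbon at substituted carbon path, 0.04 e, is more negative than that at the transition state of the substituted carbon at unsubstituted carbon path, 0.08 e. At the methylene carbon bonded to N6, the charge on C1 at the transition state of the substituted carbon at unsubstituted carbon path, -0.28 e, is more negative than that at the transition state of the substituted carbon at substituted carbon path, -0.23 e. The two carbons of the double bond come next, with C4 with a charge of 0.01 e at the transition state of the substituted carbon at substituted carbon path and C5 with a charge of -0.33 e. Their counterparts are C4 with a charge of -0.02 e at the transition state of the substituted carbon at unsubstituted carbon path and C5 with a charge of -0.31 e.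

One further pair of barriers belongs beside the earlier pair: the barrier in electronic energy above the separated molecules at B3LYP-D3(BJ)/def2-SVP in the gas phase on the substituted carbon at substituted carbon path, 2.5 kcal/mol, and that on the substituted carbon at unsubstituted carbon path, 3.2 kcal/mol, are about the same.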